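Which of the two molecules in `O=[C:7]=[C:4](F)F.CC[C:6]#[C:1]c1ccoc1>>CC[C:6]1=[C:1](c2ccoc2)[C:4](F)(F)[C:7]1=O` can hand electrons to the other? The frontier orbitals are the place to begin. Partner A is `O=[C:7]=[C:4](F)F`, which bears C4 and C7, and partner B is `CC[C:6]#[C:1]c1ccoc1`, which bears C1 and C6. Partner A has the HOMO of partner A at -6.6 eV at B3LYP-D3(BJ)/def2-SVP and the LUMO of partner A at -2.8 eV at B3LYP-D3(BJ)/def2-SVP. Partner B has the HOMO of partner B at -6.1 eV at B3LYP-D3(BJ)/def2-SVP and the LUMO of partner B at -0.3 eV at B3LYP-D3(BJ)/def2-SVP. Pairing each occupied orbital with the empty one across the two molecules, the gap from the HOMO of partner B to the LUMO of partner A at B3LYP-D3(BJ)/def2-SVP, 3.3 eV, is smaller than the gap from the HOMO of partner A to the LUMO of partner B at B3LYP-D3(BJ)/def2-SVP, 6.3 eV.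

Orbital energies describe separate molecules, though, and say nothing yet about the bonds, so the drawing comes next. C4 carries two fluorine atoms and C7 carries the oxygen. Across the triple bond, C6 bears an ethyl group and C1 bears a furan ring. C4-C1 forms and C7-C6 forms. C4-C7 drops to a single bond and C6-C1 drops to a double bond. The product as drawn holds a four-membered ring. As drawn, from left to right, this step is a [2+2] cycloaddition of a ketene with an alkyne to a cyclobutenone.

Do the two new bonds grow in the same measure, or does one of them come on alone? A sceptic wants the saddle point itself. That structure, with a single imaginary frequency of 248i cm-1, has 2.86 Å for C4-C1 and 2.04 Å for C7-C6 at the transition state. For scale, the path ends with C4-C1 at 1.52 Å at the product end of the path and C7-C6 at 1.49 Å. Lengths alone can mislead, so bond orders have to be asked as well. Bond orders are Wiberg bond orders in the IAO basis and charges are IAO charges, at B3LYP-D3(BJ)/def2-SVP. The saddle point has C4-C1 with a bond order of 0.04 at the transition state and C7-C6 with a bond order of 0.30. At the transition state, C4-C1 is less advanced than C7-C6. Which bond carries the motion across the saddle point? Of the stretching of the two forming bonds in the imaginary mode, C7-C6 makes up 95%. And where on the path does this structure lie? On average the two forming bonds stand at 16% of their change in bond order at the transition state, and the saddle point is early.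

Has charge actually moved in the direction the orbitals allow? Partner B has C1 with a charge of -0.07 e at the reactant end of the path and C1 with a charge of 0.01 e at the transition state. Partner A has C7 with a charge of 0.33 e at the reactant end of the path and C7 with a charge of 0.26 e at the transition state.

Energies remain to be examined, and their convention has to be fixed beforehand: unless the sentence names something else, read every energy as electronic energy at ωB97M-V/def2-TZVP on geometries from B3LYP-D3(BJ)/def2-SVP in the gas phase and every barrier as measured from the complex of the two partners. What does it cost to bend each partner into shape? The electronic distortion energy of partner B at B3LYP-D3(BJ)/def2-SVP in the gas phase, 2.9 kcal/mol, is smaller than that of partner A, 12.6 kcal/mol. Against that cost stands an electronic interaction energy of -17.9 kcal/mol between the two distorted partners at the transition state at B3LYP-D3(BJ)/def2-SVP in the gas phase. How high is the climb itself? The calculation gives a barrier of 6.4 kcal/mol above the complex of the two partners, in electronic energy at ωB97M-V/def2-TZVP//B3LYP-D3(BJ)/def2-SVP in the gas phase. And where does the step end? The computed answer is a reaction energy that comes to -73.2 kcal/mol between the minima at the two ends of the path, in electronic energy at ωB97M-V/def2-TZVP//B3LYP-D3(BJ)/def2-SVP in the gas phase.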